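Begin with the drawn structures: `C1(=O)OC[C@H]([C@@H]([OH:9])c2c3cc(ccc3n(C(c3c(Cl)nccc3)=O)c2)Cl)C1=C.c1c(cc[n+:1](c1)[C:3](C(C)C)=O)N1CCCC1.O=C([O-:8])C>>c1(Cl)ccc2n(C(c3cccnc3Cl)=O)cc(c2c1)[C@H]([O:9][C:3](=O)C(C)C)[C@H]1COC(=O)C1=C.O=C(C)[OH:8].c1c[n:1]ccc1N1CCCC1`. The step is an acyl transfer from an acyl pyridinium ion to an alcohol, with a carboxylate taking the proton. What can be read off before any number? In the substrate, O9 carries H9 and stands on a secondary carbon that joins the five-membered lactone ring to the indole. In the isobutyryl pyrrolidinopyridinium, C3 is the carbonyl carbon, bonded to the ring nitrogen N1, which bears the positive formal charge. The pyrrolidine ring stands opposite N1 on the pyridine ring. In the acetate, O8 bears the negative formal charge. On the right, O9-C3 forms and H9-O8 forms, while C3-N1 breaks and O9-H9 breaks. The drawn products are an ester, acetic acid and a neutral pyridine.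

What has to be known next? A careful reader wants the height of the barrier and the geometry of the transition state. The forecaster saw the structures, the bonds that change, the method and what was asked, and no number. It reasoned that the reactants would lie as a tightly bound ion pair, with acetate close to the pyridinium ring and the hydroxyl hydrogen. That binding should be partly given up as the charges rearrange, so a barrier should remain. The forecaster judged acetate a powerful base. It thought the collapse of the ion pair toward neutral products would hold the barrier down. The forecaster thought the pyrrolidino group would make the pyridinium less electrophilic. The branched isobutyryl group and the secondary alcohol should add a further cost at C3.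

For the saddle point, the forecaster reasoned that an alkoxide-like oxygen would not attack without help from the proton transfer. It expected acetate to bind the proton strongly and H9 to lie mainly on O8. The forecaster expected C3-N1 to stretch as C3 pyramidalised. That bond should remain unbroken at the saddle point, since the pyridine should leave late.

What does the calculation say to all this? The source of structures and energies is a neural network potential, OrbMol v2. The potential was built to copy ωB97M-V/def2-TZVPD. Every electronic energy carries a correction from a small network trained on related steps at the potential's target DFT level. Gas-phase electronic energy is meant, counted from the starting minimum; at the start of the path the molecules lie together as a single complex. How high is the step? The computed step has a 5.8 kcal/mol barrier. The blind guess of 13.0 kcal/mol for the barrier ended up 7.2 kcal/mol too high. The balance of the step as drawn is a -14.8 kcal/mol reaction energy, from the first minimum to the last, the products lying together as one complex. Only one starting conformer and arrangement of the partners was followed.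

What does the transition state look like, bond by bond? Bond orders are Wiberg values, taken from GFN2-xTB. For the bond to the alcohol oxygen, the computed structure shows O9-C3 with a bond order of 0.25 at the saddle, and beside it stand an O9-C3 distance of 2.08 Å at the saddle point and an O9-C3 distance of 1.38 Å at the end of the path.

Where is the proton? The picture on the reactant side holds an O9-H9 distance of 1.00 Å at the start of the path, and the saddle point holds an O9-H9 distance of 1.29 Å at the transition state, with O9-H9 with a bond order of 0.30. On the acetate oxygen, the computed structure has H9-O8 with a bond order of 0.53, then an H9-O8 distance of 0.98 Å at the product end of the path and an H9-O8 distance of 1.13 Å at the saddle point. The forecast of 1.08 Å for H9-O8 turned out 0.05 Å too short.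

That leaves the bond to the pyridine nitrogen. The calculation assigns C3-N1 with a bond order of 0.84, and the geometries show a C3-N1 distance of 1.48 Å at the path's reactant end and a C3-N1 distance of 1.52 Å in the transition structure. The forecast of 1.72 Å for C3-N1 lay 0.20 Å too long. Electronic energies contain no zero-point energy, and a hydrogen moves in this step. At the end of this path the pyridine has left the carbon; a shallow tetrahedral adduct on the way is not ruled out at the reference level.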